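`COC(=O)[N:9]=[N+:1]=[N-:2].C[C:6](C1CC1)=[CH2:8]`

The ring of atoms in which the bonds change counts five, N9, N1, N2, C8 and C6, in the reaction `COC(=O)[N:9]=[N+:1]=[N-:2].C[C:6](C1CC1)=[CH2:8]>>COC(=O)[N:9]1[N:1]=[N:2][CH2:8][C@:6]1(C)C1CC1`. One partner is methyl azidoformate, an organic azide: its chain of three nitrogens runs from N9 through the positively charged N1 to the negatively charged terminal N2, and N9 is bonded to the carbonyl carbon of a methyl ester group. The other partner is an alkene with the double bond C6-C8. C6 carries a methyl group and a cyclopropyl group, and C8 is a methylene end with two hydrogens. The bonds N9-C6 and N2-C8 form; C6-C8 drops to a single bond, and N9-N1 drops to a single bond. The product holds a new ring of five atoms. C6 now bears N9 and C8 beside its methyl and cyclopropyl groups, and it is a stereocentre, drawn as one enantiomer. N9 bears N1, C6 and the ester carbon, C8 is a methylene bound to N2, and the formal charges on N1 and N2 are gone.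

This reaction's class has a card (a summary in numbers, counted over reactions of one class), which rests on 31 reactions of our own computing; each is, as drawn, a 1,3-dipolar cycloaddition of an azide to an alkene; they all pair an azide with 1,1-dicyanoethene or a 1,1-disubstituted alkene; of each the card counts the path that bonds the substituted carbon of the alkene to the substituted nitrogen of the azide. Measured from the separated molecules, every barrier here is an electronic energy at ωB97M-V/def2-TZVP//B3LYP-D3(BJ)/def2-SVP in the gas phase. From 16.0 kcal/mol to 20.4 kcal/mol run the middle eight tenths of the card's barriers; the median of all is 17.8 kcal/mol. The card's test on itself: each member is left out in turn and given the median of the others; the mean absolute error is 1.3 kcal/mol, and 77% of the estimates lie within two kcal/mol. For this reaction the estimate, the median of the other members, is 17.7 kcal/mol. This reaction's calculated barrier is 18.7 kcal/mol. That lies inside the span of the card's middle eight tenths. The estimate missed by 1.0 kcal/mol, too low; that is smaller than the card's mean error of 1.3 kcal/mol. At the saddle point, for N9-C6 the card's middle eight tenths run from 2.17 Å to 2.32 Å, the card's estimate is 2.20 Å, the calculated length 2.26 Å; for N2-C8 the card's middle eight tenths run from 1.88 Å to 2.10 Å, the card's estimate is 2.02 Å, the calculated length 2.13 Å. N9-C6 is the longer of the two forming bonds in the card's estimate and in the calculation alike.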